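`N[CH:6]=[N+:8]=[CH-:7].C[CH2:2]O`

Of C6-C2, C7-H2 and C2-H2, which have to be made and which broken in `N[CH:6]=[N+:8]=[CH-:7].C[CH2:2]O>>C[CH:2](O)[CH:6](N)[N:8]=[CH2:7]`?

This step is classed by the bonds that change in it: a carbon-carbon bond forms, a carbon-hydrogen bond forms, a carbon-hydrogen bond breaks and a carbon-nitrogen double bond becomes a single bond; the other members are steps that start from two molecules, taken from a public data set and computed anew, that share this pattern. Membership goes by the changing bonds and by which of them share an atom, not by what else the molecules bear; the largest member has 9 non-hydrogen atoms.

C6-C2 and C7-H2 form, and C2-H2 breaks. In the same step C6-N8 drops to a single bond.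

What does the first molecule bring to these changes? Its core is an open chain of three non-hydrogen atoms, C6, N8 and C7, joined by two double bonds, with N8 in the middle. N8 carries a formal positive charge and C7 a formal negative charge. C7 bears one hydrogen. C6 bears one hydrogen and an amino group.

What does the second molecule bring? It is ethanol. C2 is the carbon that bears the hydroxyl group. Beside that group, C2 bears the methyl group and two hydrogens, and one of these two is H2.

What is new in the product? The two molecules are now one, linked through C6-C2. C6 bears its hydrogen, its amino group, N8 and C2. C2 bears the hydroxyl group, the methyl group, one hydrogen and C6. C7 is now a methylene end, with the former H2 as its second hydrogen. Both formal charges are gone.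

In this class two molecules meet at the saddle point; level, geometries and harmonic frequencies: B3LYP-D3(BJ)/def2-SVP; ideal gases, 298.15 K, 1 atm each; barriers count from the separated molecules. The Gibbs free energy of activation is the electronic barrier plus the changes in zero-point energy and thermal enthalpy, plus the entropy term, which is minus the temperature times the change in entropy. This step's barrier: 24.5 kcal/mol in electronic energy, 35.5 kcal/mol in free energy; the correction is +11.0 kcal/mol. Two molecules become one unit at the saddle point, so free motion turns into vibration: the entropy term alone comes to +12.8 kcal/mol. Counted over 47 of the class's steps, the correction has a median of +9.7 kcal/mol; the middle four fifths reach from +8.0 kcal/mol to +11.7 kcal/mol; the step told here lies inside that range. With only the electronic barrier of a further step in hand: add 9.7 kcal/mol, keep 2.0 kcal/mol as margin; at least four of five counted steps lay inside. Applied here the rule yields 34.2 kcal/mol, the calculation 35.5 kcal/mol; that leaves 1.3 kcal/mol, which is inside the margin.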